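In `[CH:7]#[N+:5][CH2-:6].C/[CH:2]=[CH:1]/[N+](=O)[O-]>>C[C@H:2]1[CH:7]=[N:5][CH2:6][C@@H:1]1[N+](=O)[O-]`, a nitro group sits on C1 and a methyl group on C2, the two carbons of the alkene, and each of these carbons also bears one hydrogen. In the other molecule, C7 bears one hydrogen and is triple-bonded to N5, which carries a formal positive charge and is joined to the methylene carbon C6, with its formal negative charge.

As drawn, from left to right, this step is a 1,3-dipolar cycloaddition of a nitrile ylide to an alkene.

Which bonds are new on the product side? C7-C2 forms, and C6-C1 forms. Each end of the ylide is now joined to one carbon of the alkene.

Which bonds are gone? None breaks as drawn. C2-C1 drops to a single bond, and the triple bond of the ylide stands as a double bond in the product.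

What is the product? It is a five-membered ring of four carbons and one nitrogen. The formal charges on N5 and C6 are gone, and C1 and C2 are stereocentres.

Each reaction energy is taken between the separate, relaxed molecules of the two sides; the two levels differ in how the energy is computed, not in the structures: the geometries are those of B3LYP-D3(BJ)/def2-SVP; electronic energies in the gas phase are used throughout.

This step's reaction energy is -72.2 kcal/mol at M06-2X/def2-TZVP and -75.8 kcal/mol at ωB97M-V/def2-TZVP: the reaction energy shifts by -3.6 kcal/mol.

Among the 262 steps counted for this class, shifts run from -4.3 kcal/mol to -3.4 kcal/mol in eight cases of ten, with a median of -3.8 kcal/mol; this step, one of those counted, lies inside that span.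

On a further step of the class, the reaction energy at ωB97M-V/def2-TZVP is estimated as the one at M06-2X/def2-TZVP less 3.8 kcal/mol, usually to within 0.5 kcal/mol, as far as that span reaches from the median; the margin tells how well the one level can stand in for the other in this class, not how accurate either is.

For this step the rule yields -72.2 kcal/mol less 3.8 kcal/mol, that is -76.0 kcal/mol; at ωB97M-V/def2-TZVP the calculation gives -75.8 kcal/mol; the difference, 0.2 kcal/mol, is inside the margin.

How often such an estimate holds was counted on some computed cases of the class; for further cases it may hold less often.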